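Start with the ring of atoms in which the bonds change, and read it from the drawing: `[H]/N=C\[C:6](=[N:5]/[H])[CH:1](/[C:3](C)=N/[H])[NH2:4]>>[H]/N=C\[C:6]([NH2:5])(/[C:3](C)=N/[H])/[CH:1]=[N:4]/[H]`. In this step a carbon-carbon bond forms, a hydrogen-nitrogen bond forms, a carbon-carbon bond breaks, a hydrogen-nitrogen bond breaks, a carbon-nitrogen single bond becomes a double bond and a carbon-nitrogen double bond becomes a single bond; the steps of its class, steps that start from one molecule, taken from two public data sets and computed anew, all share this pattern of bonds between the same elements. Membership goes by the changing bonds and by which of them share an atom, not by what else the molecule bears; the largest member has 10 non-hydrogen atoms.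

Which atoms make up that ring? At the saddle point six reacting atoms form it: C1, C3, C6, N5, H4 and N4, in that sequence round the ring. And what is the reactant? You are looking at a branched open chain with three imine groups and one amino group. Begin at C1: this carbon bears one hydrogen, the amino nitrogen N4, and the two imine carbons C3 and C6. N4 carries H4 and one further hydrogen. C3 bears a methyl group and a double bond to a nitrogen with one hydrogen. C6 bears a double bond to N5, which has one hydrogen of its own, and also the third imine group, a carbon with one hydrogen and a double bond to a nitrogen with one hydrogen.

Which bonds change? C1-C3 breaks and C6-C3 forms. N4-H4 breaks and N5-H4 forms. C1-N4 rises to a double bond, and C6-N5 drops to a single bond. What is new in the product? C6 now bears C3 and an amino group, N5 with the former H4 on it, and C1 has become an imine carbon, with N4 holding one hydrogen.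

One level throughout, B3LYP-D3(BJ)/def2-SVP, geometries and harmonic frequencies included; 298.15 K, an ideal gas at 1 atm; in this class one molecule passes through the saddle point; each barrier is taken from the minimum at the reactant end of the path. Zero-point energy, thermal enthalpy and entropy all change on the way up; the first two changes, and minus the temperature times the third, make the electronic barrier a free energy of activation. For this step the calculation gives 51.5 kcal/mol in electronic energy and 48.6 kcal/mol in free energy: its correction is -2.9 kcal/mol. Four in five of 39 counted steps of the class show a correction from -4.5 kcal/mol to -2.0 kcal/mol, median -3.1 kcal/mol; this step's correction lies inside that range. An estimate for a further step of the class: its electronic barrier with 3.1 kcal/mol taken off, give or take 1.4 kcal/mol; at least four counted steps in five bear that out. Here: 48.4 kcal/mol with the median correction, 48.6 kcal/mol by the calculation: 0.2 kcal/mol apart, inside the margin.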